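`CC(C)/[C:8](=[CH:4]\COC[CH:1]=[CH2:6])[CH:7]=[CH2:9]`

Two bonds have to be made, C4-C1 and C9-C6, and no bond breaks outright in `CC(C)/[C:8](=[CH:4]\COC[CH:1]=[CH2:6])[CH:7]=[CH2:9]>>CC(C)[C:8]1=[CH:7][CH2:9][CH2:6][C@@H:1]2COC[C@H:4]21`. C4-C8, C7-C9 and C1-C6 each drop to a single bond, and C8-C7 rises to a double bond. The diene runs C9, C7, C8, C4, with the isopropyl group on C8. The alkene C1-C6 is tied to C4 through a chain of two methylene groups around an oxygen. The product as drawn has a six-membered carbon ring fused to a five-membered ring that holds the oxygen. As drawn, from left to right, this step is an intramolecular Diels-Alder reaction. The saddle point has a trans ring fusion.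

Open questions for later me: how high is the barrier at this saddle point, and how far does that number move when only the level changes and the structures stay put? What does a continuum medium do to it? And where does the step end?

Unless something else is named, an energy here is an electronic energy at ωB97M-V/def2-TZVP on geometries from B3LYP-D3(BJ)/def2-SVP in the gas phase and a barrier is counted from the reactant at its lowest located minimum. This saddle point carries a barrier that comes to 24.3 kcal/mol above the reactant at its lowest located minimum, in electronic energy at ωB97M-V/def2-TZVP//B3LYP-D3(BJ)/def2-SVP in the gas phase. Across the levels, keeping the structures of the saddle point and of the minima on both sides as B3LYP-D3(BJ)/def2-SVP gave them, the barrier in electronic energy above the reactant at its lowest located minimum in the gas phase is 20.4 kcal/mol at B3LYP-D3(BJ)/def2-SVP, 17.8 kcal/mol at PBE0-D3(BJ)/def2-SVP, 18.3 kcal/mol at PBE0-D3(BJ)/def2-TZVP, 25.1 kcal/mol at ωB97X-D/def2-TZVP and 24.3 kcal/mol at ωB97M-V/def2-TZVP.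

Now the gaps, one at a time, worth keeping apart in these notes. Starting with the small basis, with B3LYP-D3(BJ)/def2-SVP as the reference, PBE0-D3(BJ)/def2-SVP//B3LYP-D3(BJ)/def2-SVP gives a barrier, counted from the reactant at its lowest located minimum, that is 2.6 kcal/mol lower, in electronic energy in the gas phase. Moving to the triple-zeta basis with the same functional, with B3LYP-D3(BJ)/def2-SVP as the reference, PBE0-D3(BJ)/def2-TZVP//B3LYP-D3(BJ)/def2-SVP gives a barrier, counted from the reactant at its lowest located minimum, that is 2.1 kcal/mol lower, in electronic energy in the gas phase. And for the remaining functional on the list, with B3LYP-D3(BJ)/def2-SVP as the reference, ωB97X-D/def2-TZVP//B3LYP-D3(BJ)/def2-SVP gives a barrier, counted from the reactant at its lowest located minimum, that is 4.7 kcal/mol higher, in electronic energy in the gas phase.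

The medium comes last, with two continuum models for each solvent. For acetonitrile, at B3LYP-D3(BJ)/def2-SVP, in electronic energy, a conductor-like polarizable continuum model of acetonitrile in place of the gas phase moves the barrier, counted from the reactant at its lowest located minimum, by 0.2 kcal/mol: the two values count as about the same; at B3LYP-D3(BJ)/def2-SVP, in electronic energy, the SMD (solvation model based on density) continuum model of acetonitrile in place of the gas phase moves the barrier, counted from the reactant at its lowest located minimum, by 0.4 kcal/mol: the two values count as about the same. For toluene, at B3LYP-D3(BJ)/def2-SVP, in electronic energy, a conductor-like polarizable continuum model of toluene in place of the gas phase moves the barrier, counted from the reactant at its lowest located minimum, by 0.1 kcal/mol: the two values count as about the same; at B3LYP-D3(BJ)/def2-SVP, in electronic energy, the SMD (solvation model based on density) continuum model of toluene in place of the gas phase moves the barrier, counted from the reactant at its lowest located minimum, by 0.3 kcal/mol: the two values count as about the same.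

That leaves the end of the step, the fused bicycle. The step ends with a -40.1 kcal/mol reaction energy between the minima at the two ends of the path, in electronic energy at ωB97M-V/def2-TZVP//B3LYP-D3(BJ)/def2-SVP in the gas phase. The path also has a -37.4 kcal/mol reaction energy between the minima at the two ends of the path, in electronic energy at B3LYP-D3(BJ)/def2-SVP in the gas phase.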